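`C[C:9](=O)[O:8]/[CH:1]=[CH:3]\[CH:4]=[N:5]\c1ccc(Br)cc1`

Bonds at stake, by label: N5-C9 and O8-C9, read from `C[C:9](=O)[O:8]/[CH:1]=[CH:3]\[CH:4]=[N:5]\c1ccc(Br)cc1>>C[C:9](=O)[N:5](c1ccc(Br)cc1)/[CH:4]=[CH:3]\[CH:1]=[O:8]`. As drawn, from left to right, this step is a 1,5-shift of an acyl group from oxygen to nitrogen.

Left side: the reactant is an open chain with an enol ester at one end and an imine at the other. O8 sits on C1 and carries an acetyl group, whose carbonyl carbon is C9. C1 and C3 share a double bond, and O8 and C4 stand cis across it. C3 and C4 share a single bond, C4 and N5 a double bond. N5 bears a para-bromophenyl group, drawn trans to C3 across that double bond. C1, C3 and C4 each hold one hydrogen. N5 has just two neighbours here, C4 and the ring carbon.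

Right side: the product is again an open chain, now an amide at one end and an aldehyde at the other. N5 is the amide nitrogen, with three carbon neighbours and no hydrogen. C1 is the aldehyde carbon, and O8 is its carbonyl oxygen. N5 and C1 stand cis across the double bond between C4 and C3.

Bond changes, keeping these straight for later: C9 passes from O8 to N5 with its methyl group and carbonyl oxygen. N5-C9 is the new bond on the product side, and O8-C9 is lost. Along the chain, C1-O8 rises to a double bond, C3-C1 drops to a single bond, C4-C3 rises to a double bond, and N5-C4 drops to a single bond.

Electronic energies in the gas phase are used throughout; the two levels differ in how the energy is computed, not in the structures: the geometries are those of B3LYP-D3(BJ)/def2-SVP; reaction energies are differences between the reactant and the product, each at its lowest located minimum. At B3LYP-D3(BJ)/def2-SVP this step's reaction energy is -1.6 kcal/mol; at B3LYP-D3(BJ)/def2-TZVP it is -1.0 kcal/mol, a shift of +0.6 kcal/mol. Among the 156 steps counted for this class, the shift has its median at +1.5 kcal/mol; +0.6 kcal/mol to +2.4 kcal/mol holds eight of ten; this step, one of those counted, lies at the lower end of that span. Given a further step of the class, its reaction energy at B3LYP-D3(BJ)/def2-SVP plus 1.5 kcal/mol stands for the one at B3LYP-D3(BJ)/def2-TZVP, with a margin of 0.9 kcal/mol, as far as that span reaches from the median; that margin is on the change of level alone. For this step the rule yields -1.6 kcal/mol plus 1.5 kcal/mol, that is -0.1 kcal/mol; at B3LYP-D3(BJ)/def2-TZVP the calculation gives -1.0 kcal/mol; the difference, 0.9 kcal/mol, is inside the margin.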